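`C/[N+:3]([CH2-:1])=[CH:8]/C.CO[CH:5]=[CH2:7]>>CO[C@@H:5]1[CH2:1][N:3](C)[C@H:8](C)[CH2:7]1`

`C/[N+:3]([CH2-:1])=[CH:8]/C.N#CC[CH:5]=[CH2:7]>>C[N:3]1[CH2:1][C@@H:5](CC#N)[CH2:7][C@H:8]1C`

The two reactions shown share their class: either one, taken from left to right as drawn, is a 1,3-dipolar cycloaddition of an azomethine ylide to an alkene.

The two reactions differ in one group on C5: the methoxy member carries a methoxy group there, and the cyanomethyl member carries a cyanomethyl group. On the left-hand side of each member stand two molecules. One is the same ylide in both, a chain of C1, N3 and C8. C1 is a methylene end with a formal negative charge, N3 bears a methyl group and a formal positive charge, and C8 bears a methyl group and is double-bonded to N3. The other molecule is the alkene, with C5 double-bonded to the methylene end C7. On the right-hand side of each member stands one molecule, a five-membered ring of C1, N3, C8, C7 and C5, with no formal charges. Two bonds form, C8-C7 and C1-C5. C8-N3 drops to a single bond, and C7-C5 drops to a single bond. The changed group sits directly on C5, an atom whose bonds change: an alkene carbon on the left, and a ring carbon joined to C1 and C7 on the right. In the methoxy member, oxygen is the atom attached to C5. In the cyanomethyl member, a methylene carbon is attached to C5 and bears the cyano group.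

The level B3LYP-D3(BJ)/def2-SVP and the gas phase are common to the four reaction energies; either member's reaction energy is a difference between the separate, relaxed molecules of the two sides: right-hand side less left-hand side; neither kind of energy has structures of its own: structures and harmonic frequencies are those of B3LYP-D3(BJ)/def2-SVP; lower means further towards the negative; at 1.0 kcal/mol or less apart, two reaction energies are too close to call; zero-point correction means adding, for each molecule, the energy that its harmonic vibrations keep at absolute zero.

In electronic energy the methoxy member shows a reaction energy of -62.3 kcal/mol, the cyanomethyl member one of -69.3 kcal/mol: a difference of 7.0 kcal/mol, and the cyanomethyl member lies lower.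

In the zero-point-corrected energy the reaction energy of the methoxy member is -56.8 kcal/mol and that of the cyanomethyl member -63.0 kcal/mol, so that the cyanomethyl member lies 6.2 kcal/mol lower.

Subtracting the methoxy member's reaction energy from the cyanomethyl member's gives the energy of a formal exchange: the cyanomethyl member's reaction forwards, the methoxy member's backwards.

As the kind of energy changes, the methoxy member's reaction energy shifts by +5.5 kcal/mol, the cyanomethyl member's by +6.3 kcal/mol; the difference between the two changes by 0.8 kcal/mol, from -7.0 kcal/mol to -6.2 kcal/mol.

From 354 reactions of this class 381 pairs were formed and counted: by size, reaction energies shift by 5.2 kcal/mol in the median and differences change by 0.3 kcal/mol; eight in ten differences change by no more than 0.6 kcal/mol; 298 pairs can be ranked in electronic energy, and in the zero-point-corrected energy the ranking is unchanged in 289, reversed in none and lost, as too close, in 9; that count includes this pair.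

Given a further pair from this class, take the difference as it stands in electronic energy and use that value in the zero-point-corrected energy: eight pairs out of ten stay within 0.6 kcal/mol; the ranking is kept in 289 of 298 ranked pairs; the 0.3 kcal/mol of a difference compares with 5.2 kcal/mol for a reaction energy on its own: at least double; the counts compare one setting with the other and give no verdict on the harmonic treatment.

The rule, applied to this pair, misses by 0.8 kcal/mol, outside the 0.6 kcal/mol allowed; the ranking is the same both times: the cyanomethyl member lies lower in electronic energy and in the zero-point-corrected energy.

How often such an estimate holds was counted on some computed cases of the class; for further cases it may hold less often.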